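Exam question: for the step `CC(C)C[CH-:3][S@+:6](C)[CH:5](C)[CH3:4]>>CC(C)C[CH2:3][S:6]C.C[CH:5]=[CH2:4]`, follow the path from the reactant end to the product end, and state how high the barrier is and how the bonds change along the way.

The answer starts from the drawn reactant, `CC(C)C[CH-:3][S@+:6](C)[CH:5](C)[CH3:4]`. The sulfur atom S6 bears the formal positive charge and three carbon groups: a methyl group, an isopropyl group joined through its central carbon C5, and the carbon C3. C3 stands directly next to S6 and bears the formal negative charge, one hydrogen and an isobutyl group. C5 bears one hydrogen, a methyl group and the second methyl carbon, C4. One of the hydrogens on C4 is called H4 here.

Now the product side. H4 is bonded to C4 in the reactant and to C3 in the sulfide `C[S:6][CH2:3]CC(C)C`. S6 keeps C3 and its methyl group and parts from C5. C4 and C5 end up as the two alkene carbons of `[CH2:4]=[CH:5]C`. The methyl group on S6 and the isobutyl group on C3 are carried through as drawn. Counting from the drawing, one bond forms, H4-C3, and two bonds break, H4-C4 and C5-S6. C4-C5 rises to a double bond.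

As drawn, from left to right, this step is an alpha',beta elimination of a free sulfonium ylide over five centres, the ylide carbon taking the beta hydrogen, giving an alkene and a sulfide.

What stays open is how these changes share the path and how high the path climbs. In what comes, unless the sentence names something else, read every energy as electronic energy at B3LYP-D3(BJ)/def2-SVP in the gas phase and every barrier as measured from the minimum at the reactant end of the path. Also, the charges are IAO charges and the bond orders are of Wiberg's kind, in the IAO basis.

Look at the bonds of H4 to C3 and C4, and at C5-S6: once 50% of the stretch of the path in which the bonds change lies behind, the electronic energy at B3LYP-D3(BJ)/def2-SVP in the gas phase has come to 9.2 kcal/mol above the minimum at the reactant end of the path; H4-C3 measures 1.84 Å (bond order 0.18), H4-C4 measures 1.17 Å (0.77), C5-S6 measures 2.33 Å (0.44).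

Where does the transition state lie? The transition state comes at 56% of the stretch of the path in which the bonds change. The saddle point carries a barrier of 9.7 kcal/mol above the minimum at the reactant end of the path, in electronic energy at B3LYP-D3(BJ)/def2-SVP in the gas phase. Beside it stands a barrier of 19.3 kcal/mol above the minimum at the reactant end of the path, in electronic energy at ωB97M-V/def2-TZVP//B3LYP-D3(BJ)/def2-SVP in the gas phase.

Do H4-C3 and H4-C4 change together or one after the other? Along the path H4-C4 and H4-C3 change together, and at the transition state, H4-C4 and H4-C3 are about equally far along.

How does C5-S6 stand against these two at the transition state? At the transition state, C5-S6 is further along than H4-C3, and at the transition state, C5-S6 is further along than H4-C4.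

How far along is the transition state? Judged by how far the bond changes have come at the transition state, 34% on average (under 40% early, over 60% late), the transition state is early; the per cent of the stretch says where it lies on the way, which is another measure. The path has a single stage.

Then look again at H4-C3, H4-C4 and C5-S6: once 75% of the stretch of the path in which the bonds change lies behind, the electronic energy at B3LYP-D3(BJ)/def2-SVP in the gas phase has come to 10.4 kcal/mol below the minimum at the reactant end of the path; H4-C3 measures 1.12 Å (bond order 0.84), H4-C4 measures 1.82 Å (0.10), C5-S6 measures 2.48 Å (0.16).

At 75% of that stretch the path is not yet at its end: the energy there lies 23.4 kcal/mol above the minimum at the product end of the path. The calculation gives a reaction energy of -33.8 kcal/mol between the minima at the two ends of the path, in electronic energy at B3LYP-D3(BJ)/def2-SVP in the gas phase.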